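Student: When these two molecules react, how high is the barrier, and where along the path does the transition state lie?

Tutor: Let us take it slowly. We begin at the reactant end of the path, with the two molecules as drawn: `C1C[N+:4]([O-:7])=[CH:2]C1.c1cc([C:9]#[CH:8])co1>>c1cc([C:9]2=[CH:8][O:7][N:4]3CCC[C@@H:2]32)co1`.

The step drawn here, read from left to right, is a 1,3-dipolar cycloaddition of a nitrone to an alkyne.

Read the left side one molecule at a time. The first partner is `C1C[N+:4]([O-:7])=[CH:2]C1`, a ring of five atoms. In it, N4 carries a formal positive charge, O7 is attached to N4 and carries a formal negative charge, and C2 is joined to N4 by a double bond. C2 also carries one hydrogen. The second partner is `c1cc([C:9]#[CH:8])co1`. Its triple bond runs between C9 and C8. C8 carries a hydrogen, and C9 is attached to a second ring of five atoms, one of them an oxygen.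

Now read the right side, `c1cc([C:9]2=[CH:8][O:7][N:4]3CCC[C@@H:2]32)co1`. This structure holds a new ring of five atoms. Going around it, you meet C2, C9, C8, O7 and N4. Two bonds form, C2-C9 and O7-C8. C2-N4 drops to a single bond, and it now belongs to both the old ring and the new one. C9-C8 is drawn triple on the left and double on the right.

To talk about heights on this path, we need a convention: unless something else is named, barriers are counted from the complex of the two partners and given in electronic energy, in the gas phase, at B3LYP-D3(BJ)/def2-SVP. For the bonds, by bond order is meant the Wiberg bond order in the IAO basis, by charge the IAO charge.

Now watch two pairs of atoms, C2 with C9 and O7 with C8. 25% of the way along the stretch of the path in which the bonds change, the electronic energy at B3LYP-D3(BJ)/def2-SVP in the gas phase lies 13.4 kcal/mol above the complex of the two partners; C2-C9 measures 2.45 Å (bond order 0.14), O7-C8 measures 2.17 Å (0.20).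

Now to your second question: where does the transition state lie? The transition state is reached at 42% of the stretch of the path in which the bonds change. And how high does it stand? The climb comes out as a barrier of 16.7 kcal/mol above the complex of the two partners, in electronic energy at B3LYP-D3(BJ)/def2-SVP in the gas phase. The same structure carries a barrier of 19.4 kcal/mol above the complex of the two partners, in electronic energy at ωB97M-V/def2-TZVP//B3LYP-D3(BJ)/def2-SVP in the gas phase.

Is that transition state early or late? Early or late is judged here by the bond orders: on average the two forming bonds have come 33% of their way at the transition state (early under 40%, late over 60%), which makes it early; the place on the way, in per cent of the stretch, is a second measure.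

As for the overall course, along the path the bonds change in one stage.

Return now to the same two pairs, C2 with C9 and O7 with C8. 100% of the way along the stretch of the path in which the bonds change, the electronic energy at B3LYP-D3(BJ)/def2-SVP in the gas phase lies 29.4 kcal/mol below the complex of the two partners; C2-C9 measures 1.57 Å (bond order 0.93), O7-C8 measures 1.39 Å (1.05). At 100% of that stretch the path is not yet at its end: the energy there lies 13.2 kcal/mol above the minimum at the product end of the path. The whole step carries a reaction energy of -42.6 kcal/mol between the minima at the two ends of the path, in electronic energy at B3LYP-D3(BJ)/def2-SVP in the gas phase.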